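Where between reactant and product does the saddle point of this step lie? The step in question is `C[C:3]([O:2][CH2:6][C:1](c1ccco1)=[CH2:9])=[S:8]>>C[C:3](=[O:2])[S:8][CH2:9][C:1](c1ccco1)=[CH2:6]`. The step drawn here, read from left to right, is a concerted [3,3] rearrangement of an O-allylic thiono compound to the S-allylic thiolo compound. Reading the left-hand structure outward from the reacting atoms, O2 links the methylene carbon C6 to C3, and C3 carries a methyl group and the double bond to S8. C6 is attached to C1, which bears the furan ring and the terminal methylene carbon C9. The furan ring therefore stands on the central carbon of the allylic unit, and the methyl group on the central carbon of the other unit. One bond forms, S8-C9, and one breaks, O2-C6. The drawn structures also ask for a shift of the double bonds: C3-O2 rises to a double bond and S8-C3 drops to a single bond, while C6-C1 rises to a double bond and C1-C9 drops to a single bond.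

This leaves several open questions. How long are the two reacting bonds at the saddle point, how far has each travelled, and what becomes of the charge on the two heteroatoms? For what comes next, charges are IAO charges and bond orders are Wiberg bond orders in the IAO basis, at B3LYP-D3(BJ)/def2-SVP.

The reacting atoms form a ring of six atoms, in a chair. The optimised structure has 2.49 Å for S8-C9 and 1.84 Å for O2-C6 at the transition state. The breaking bond starts from O2-C6 at 1.44 Å at the reactant end of the path, and the forming bond ends at S8-C9 at 1.84 Å at the product end of the path. In terms of progress, S8-C9 has made 36% of its change in bond order at the transition state. Likewise, O2-C6 has made 47% of its change in bond order. Within the ring, the carbon C3 shows a C3-O2 bond order of 1.43 beside an S8-C3 bond order of 1.40. On the allylic side the corresponding values are a C6-C1 bond order of 1.28 and a C1-C9 bond order of 1.46. The oxygen appears as O2 with a charge of -0.29 e at the reactant end of the path and O2 with a charge of -0.37 e at the transition state. The sulfur appears as S8 with a charge of -0.19 e at the reactant end of the path and S8 with a charge of -0.15 e at the transition state.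

The opening question can now be answered. The two forming and breaking bonds have made 42% of their change in bond order on average. Accordingly, this is a central transition state. The path runs in one stage.

How high is this saddle point, and where does the step end? For the energies, energies are given in free energy (low modes after Grimme, 1 atm) at M06-2X/def2-TZVP//B3LYP-D3(BJ)/def2-SVP in the gas phase, unless something else is named, and a barrier is counted from the reactant at its lowest located minimum. The passage over the saddle point costs a barrier of 35.3 kcal/mol above the reactant at its lowest located minimum, in free energy (low modes after Grimme, 1 atm) at M06-2X/def2-TZVP//B3LYP-D3(BJ)/def2-SVP in the gas phase. The step closes with a reaction energy between the reactant and the product, each at its lowest located minimum, in free energy (low modes after Grimme, 1 atm) at M06-2X/def2-TZVP//B3LYP-D3(BJ)/def2-SVP in the gas phase that comes to -12.6 kcal/mol.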